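`O=C1CC[N+:7](=[CH2:2])[N-:6]1.N#CC[C:9]#[CH:8]`

C2-C9 and N6-C8 are the two bonds to make in `O=C1CC[N+:7](=[CH2:2])[N-:6]1.N#CC[C:9]#[CH:8]>>N#CC[C:9]1=[CH:8][N:6]2C(=O)CC[N:7]2[CH2:2]1`, and no bond has to break outright. As drawn, from left to right, this step is a 1,3-dipolar cycloaddition of an azomethine imine to an alkyne.

The azomethine imine `[CH2:2]=[N+:7]1CCC(=O)[N-:6]1` is a five-membered ring of three carbons and two adjacent nitrogens, and one of those carbons is a carbonyl carbon. N7 carries the positive charge and a double bond out of the ring to C2, a methylene end with two hydrogens. N6 carries the negative charge and stands between N7 and the carbonyl carbon. The alkyne `[CH:8]#[C:9]CC#N` has a terminal carbon, C8, with one hydrogen; its inner carbon, C9, bears a methylene group that ends in a cyano group.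

On the product side stands `N#CC[C:9]1=[CH:8][N:6]2C(=O)CC[N:7]2[CH2:2]1`, two five-membered rings that share the bond between the two nitrogens. The new ring runs through N7, C2, C9, C8 and N6. C2-N7 drops to a single bond, and C9-C8 drops from a triple to a double bond. Both formal charges are gone: N7 is a neutral nitrogen with three single bonds, and N6 is a neutral amide nitrogen bonded to C8. C2 is now a ring methylene between N7 and C9. C8 is an alkene carbon with one hydrogen, and C9, the other alkene carbon, is bonded to C2 and to the side chain with the cyano group.

Reaction energies are differences between the separate, relaxed molecules of the two sides; both levels are run on one set of geometries, from B3LYP-D3(BJ)/def2-SVP; the energies are electronic, in the gas phase. At B3LYP-D3(BJ)/def2-SVP this step's reaction energy is -63.4 kcal/mol; at B3LYP-D3(BJ)/def2-TZVP it is -54.3 kcal/mol: the reaction energy shifts by +9.1 kcal/mol. For this class (448 counted steps), the shift has its median at +9.2 kcal/mol; +8.2 kcal/mol to +10.2 kcal/mol holds eight of ten; this step, one of those counted, lies inside that span. As to a further step of the class, add 9.2 kcal/mol to its reaction energy at B3LYP-D3(BJ)/def2-SVP to estimate the one at B3LYP-D3(BJ)/def2-TZVP, allowing 1.0 kcal/mol, as far as that span reaches from the median; the margin is on the shift between the two levels alone, not on how accurate either level is. Applied to this step, the rule turns -63.4 kcal/mol into -54.2 kcal/mol (plus 9.2 kcal/mol); the value computed at B3LYP-D3(BJ)/def2-TZVP is -54.3 kcal/mol; the difference, 0.1 kcal/mol, is inside the margin; taken over unchanged, the value at B3LYP-D3(BJ)/def2-SVP would lie 9.1 kcal/mol from the one at B3LYP-D3(BJ)/def2-TZVP.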